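Here is a step, `[BH3-:8][NH3+:6].c1coc(C[CH:7]=[O:4])c1>>[BH2:8][NH2:6].c1coc(C[CH2:7][OH:4])c1`: what is its barrier in two kinds of calculation, and what do I allow for on a next step of the same class?

As drawn, from left to right, this step is a transfer of two hydrogens from an amine borane to a carbonyl group.

Two bonds have to form, H6-O4 and H8-C7, and two have to break, H6-N6 and B8-H8. One molecule is the amine borane, a boron joined to a nitrogen, each with three hydrogens. As drawn, B8 carries a formal negative charge and N6 a formal positive charge. H6 is one of the three hydrogens on N6, and H8 is one of the three on B8. The other molecule is an aldehyde. Its carbonyl carbon C7 is double-bonded to O4 and bears one hydrogen and a methylene group. That methylene group links C7 to a furan, a five-membered ring of four carbons and one oxygen, at a ring carbon next to the ring oxygen. O4 has C7 as its only neighbour. The furan ring and the methylene group hold none of the bonds that change. H6 and H8 stand on neighbouring atoms, N6 and B8, and their new partners, O4 and C7, are neighbours too. C7-O4 drops to a single bond. B8-N6 is drawn as a single bond on both sides of the arrow. New in the products are an alcohol, in which O4 bears the former H6 and C7 bears the former H8 beside its original hydrogen, and a neutral partner in which B8 and N6 each bear two hydrogens and no formal charge.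

The geometries come from B3LYP-D3(BJ)/def2-SVP; the barriers, electronic energies in the gas phase, count from the complex of the two partners. From the separated molecules this step's barrier at B3LYP-D3(BJ)/def2-SVP reads -4.7 kcal/mol: the minus sign means that the saddle point lies below them; they first bind to a complex 12.8 kcal/mol below them, and from that complex the barriers here are counted. Keep basis-set superposition in mind: with a double-zeta basis, partners that sit close use each other's basis functions, so the complex and the saddle point both come out a few kcal/mol too low relative to the separated molecules. The barrier of this step: 8.1 kcal/mol at B3LYP-D3(BJ)/def2-SVP; 12.2 kcal/mol at ωB97M-V/def2-TZVP; the move, +4.1 kcal/mol. The 155 steps of its class computed alike show +3.4 kcal/mol in the median for that change, eight of ten between +2.4 kcal/mol and +4.3 kcal/mol: this step lies inside that span. For a next step of this class computed alike: add the class's median to the barrier at B3LYP-D3(BJ)/def2-SVP and allow for 1.0 kcal/mol: in eight of ten or more of these steps the sum lay that near the barrier at ωB97M-V/def2-TZVP. On this step itself 8.1 kcal/mol with the median added gives 11.5 kcal/mol, 0.7 kcal/mol from the 12.2 kcal/mol at ωB97M-V/def2-TZVP: within that allowance; without the median added the miss is 4.1 kcal/mol; this step is itself among the 155 steps counted.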